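`O=C(C[CH2:6][N+:9]#[C-:8])C(F)(F)F`

C6-C8 has to form and C6-N9 has to break: one bond made, one bond lost, and nothing else on the list. The reactant is `O=C(C[CH2:6][N+:9]#[C-:8])C(F)(F)F` and the product is `O=C(C[CH2:6][C:8]#[N:9])C(F)(F)F`. Reading the reactant along the chain: a trifluoromethyl group on the ketone carbon, then two methylene groups, with C6 as the outer methylene. C6 carries N9, N9 bears a formal plus charge, and C8 is the terminal carbon with a formal minus charge. In the product C6 carries C8, N9 is the terminal atom, and no formal charges are left. C8 and N9 stay joined by a triple bond as drawn on both sides. The ketone and the trifluoromethyl group are drawn the same on both sides too. So the same pair of atoms stays on the chain, and what differs is which of the two is bonded to C6.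

The step drawn here, read from left to right, is a rearrangement of an isocyanide to a nitrile.

Both changing bonds sit on C6. That is the atom to watch. Questions for later me: how high is the barrier? Where along the stretch in which the bonds change does the transition state lie? Do C6-N9 and C6-C8 change one after the other, or in one go? And what energy separates the two ends of the path?

Conventions, once: barriers are counted from the minimum at the reactant end of the path; unless something else is named they are given in electronic energy, in the gas phase, at B3LYP-D3(BJ)/def2-SVP. Also, by bond order is meant the Wiberg bond order in the IAO basis.

One stop on the path: look at the two distances from C6, to C8 and to N9, and at the bond orders that go with them. 26% into the stretch of the path in which the bonds change, the electronic energy at B3LYP-D3(BJ)/def2-SVP in the gas phase stands at 33.1 kcal/mol above the minimum at the reactant end of the path; C6-C8 is 2.05 Å long (bond order 0.20), C6-N9 is 1.59 Å long (0.79).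

Now the top of the climb, and where it sits. The transition state lies at 57% of the stretch of the path in which the bonds change. What do the two distances from C6 look like at that spot? 57% into the stretch of the path in which the bonds change, the electronic energy at B3LYP-D3(BJ)/def2-SVP in the gas phase stands at 43.9 kcal/mol above the minimum at the reactant end of the path; C6-C8 is 1.79 Å long (bond order 0.55), C6-N9 is 1.84 Å long (0.46). Judged by how far the bond changes have come, the transition state is central. The path has a single stage.

The calculation puts the height of that top at a barrier of 43.9 kcal/mol in electronic energy above the minimum at the reactant end of the path at B3LYP-D3(BJ)/def2-SVP in the gas phase. Beside it goes a barrier of 38.1 kcal/mol in electronic energy above the minimum at the reactant end of the path at ωB97M-V/def2-TZVP//B3LYP-D3(BJ)/def2-SVP in the gas phase.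

Back to the two bonds at C6, with the question of how they share the change. On that question, at the transition state, C6-N9 and C6-C8 are about equally far along. Bond by bond, C6-N9 is half changed at 52% of the stretch of the path in which the bonds change, and C6-C8 is half changed at 56% of that stretch.

Next, look again at the same two contacts of C6, toward the closing part of the stretch. 99% into the stretch of the path in which the bonds change, the electronic energy at B3LYP-D3(BJ)/def2-SVP in the gas phase stands at 18.7 kcal/mol above the minimum at the reactant end of the path; C6-C8 is 1.53 Å long (bond order 0.97), C6-N9 is 2.24 Å long (0.06). The point at 99% of that stretch is not the path's end: its energy stands 39.1 kcal/mol above the minimum at the product end of the path. The calculation gives the step a reaction energy of -20.4 kcal/mol in electronic energy between the minima at the two ends of the path at B3LYP-D3(BJ)/def2-SVP in the gas phase.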